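`C=[C:4]1[O:3][C:7](=C)C[NH:8]1`

Terminal methylene groups sit on C4 and on C7, the two ring carbons that flank O3, in the reaction `C=[C:4]1[O:3][C:7](=C)C[NH:8]1>>C=[C:7]1C[NH:8]1.C=[C:4]=[O:3]`. This step is classed by the bonds that change in it: a carbon-nitrogen bond forms, a carbon-nitrogen bond breaks, a carbon-oxygen bond breaks and a carbon-oxygen single bond becomes a double bond; the other members are steps that start from one molecule, taken from two public data sets and computed anew, that share this pattern. Membership goes by the changing bonds and by which of them share an atom, not by what else the molecule bears; the largest member has 10 non-hydrogen atoms.

What does the reactant hold? One five-membered ring, made of C4, O3, C7, a ring methylene carbon and N8. C4 is bonded to O3 and N8 in the ring, with a double bond out to its terminal methylene group. C7 is bonded to O3 and the ring methylene carbon, again with a double bond out of the ring. N8 bears one hydrogen and links C4 to the ring methylene carbon.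

Which bonds change? C7-O3 breaks and N8-C4 breaks, which opens the ring at two places. C4-O3 rises to a double bond. N8-C7 forms. At the saddle point, the reacting atoms N8, C7, O3 and C4 form a ring of four atoms.

What is new in the products? The step gives two molecules. One is `C=[C:7]1C[NH:8]1`, a three-membered ring of C7, N8 and the ring methylene carbon, where N8 now bears C7 directly. The other is ketene, `C=[C:4]=[O:3]`, where C4 carries two double bonds, one to O3 and one to its methylene group.

The geometries come from B3LYP-D3(BJ)/def2-SVP; the barriers, electronic energies in the gas phase, count from the minimum at the reactant end of the path. From B3LYP-D3(BJ)/def2-SVP to ωB97M-V/def2-TZVP this step's barrier goes from 81.6 kcal/mol to 82.0 kcal/mol: by +0.4 kcal/mol. The class's own record, 128 steps computed alike: a median move of +1.0 kcal/mol, eight of ten from -1.4 kcal/mol to +4.9 kcal/mol: this step lies inside that span. The class moves by +1.0 kcal/mol in the median, by less than its allowance; on a single step the median may help or not; the barrier at ωB97M-V/def2-TZVP of a next step computed alike is estimated by its barrier at B3LYP-D3(BJ)/def2-SVP with the class's median added, give or take 3.9 kcal/mol: it held in eight of ten or more of these steps. Taken as it is, this step's barrier at B3LYP-D3(BJ)/def2-SVP misses the one at ωB97M-V/def2-TZVP by 0.4 kcal/mol; the class's median added gives a sum of 82.6 kcal/mol, 0.6 kcal/mol away: within the allowance; on this step the median added makes the miss larger, not smaller. This step is itself among the 128 steps counted.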